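Bonds to make and break in `C[C:2]#[N+:1][C-:4](c1cccnc1)[CH:9]=[CH2:7]>>C[C:2]1=[N:1][C:4](c2cccnc2)=[CH:9][CH2:7]1`: C2-C7 is the one new bond, and no bond is lost outright. As drawn, from left to right, this step is a 1,5-electrocyclisation of a C-vinyl nitrile ylide.

Left side, as drawn: a single open-chain molecule, overall neutral, with a formal positive charge on N1 and a formal negative charge on C4. C2 and N1 share a triple bond. C9 and C7 share a double bond, with C7 as the terminal methylene end, carrying two hydrogens, and C9 carrying one. Right side: a single neutral molecule with no formal charges, built on a five-membered ring of C2, N1, C4, C9 and C7, one ring nitrogen and four ring carbons. C2-C7 closes that ring. C2-N1 is drawn as a double bond on this side. C9-C7 drops to a single bond. C4-C9 rises to a double bond. At the reacting atoms, C2 bears a methyl group, and C4 bears a pyridine ring, attached through a ring carbon meta to the pyridine nitrogen.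

Each reaction energy is the difference between the reactant and the product, each at its lowest located minimum: what the product side has, less what the reactant side has; the class is one in which one molecule becomes another; geometries, harmonic frequencies and energies are all computed at B3LYP-D3(BJ)/def2-SVP in the gas phase; each species counts as an ideal gas at 1 atm, 298.15 K. In electronic energy the reaction energy is -43.3 kcal/mol, in free energy -39.8 kcal/mol: this step's correction comes to +3.5 kcal/mol. This correction is made of +1.0 kcal/mol in zero-point energy and thermal enthalpy and +2.5 kcal/mol in the entropy term. Class aside, over 14,077 computed steps in which one molecule becomes another, none larger than 26 non-hydrogen atoms, the corrections centre on a median of 0.0 kcal/mol, with four in five between -1.7 kcal/mol and +2.8 kcal/mol; where no class is known, nothing is added to the electronic reaction energy; keep a margin of 2.8 kcal/mol. Narrowed to this class (99 counted steps) the median correction is +3.4 kcal/mol and four in five fall between +2.6 kcal/mol and +4.0 kcal/mol; the step told here stands inside that range. Knowing the class sharpens the estimate: add 3.4 kcal/mol to the electronic reaction energy of a further step to reach the one in free energy, margin 0.8 kcal/mol (how far that range reaches from its median); both margins are on the correction between the two kinds of energy, neither on the level's own error. On this step the coarser rule adds nothing: -43.3 kcal/mol against -39.8 kcal/mol computed, 3.5 kcal/mol apart, outside the coarser rule's margin of 2.8 kcal/mol. With the class's median instead, -43.3 kcal/mol plus 3.4 kcal/mol makes -39.9 kcal/mol, 0.1 kcal/mol away from the computed -39.8 kcal/mol, inside the class's margin of 0.8 kcal/mol; here the class's rule comes nearer. This step's electronic reaction energy is better taken from ωB97M-V/def2-TZVP, which on the same geometries gives -52.7 kcal/mol.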